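The ethyl member: `C[B:2](C)[O:3][CH:8]=[CH2:9].CC[CH:6]=[O:4]>>CC[C@H:6]([CH2:9][CH:8]=[O:3])[O:4][B:2](C)C`. The methyl member: `C[B:2](C)[O:3][CH:8]=[CH2:9].C[CH:6]=[O:4]>>C[B:2](C)[O:4][C@H:6](C)[CH2:9][CH:8]=[O:3]`.

The pair shown is made of two reactions of a single class: each time, from left to right as drawn, an aldol addition of a boron enolate to an aldehyde over a ring of six in which boron passes from the enolate's oxygen to the aldehyde's.

The single change: where the ethyl member has an ethyl group on C6, the methyl member has a methyl group. On the left-hand side of each reaction stand two separate molecules. One is the boron enolate, the same in both members: B2 carries two methyl groups and O3, O3 is bonded to C8, and C8 is double-bonded to the methylene end C9. The other is the aldehyde, with C6 double-bonded to O4 and one hydrogen on C6; this is the molecule that differs. On the right-hand side stands a single molecule, an open chain that runs from the new aldehyde carbon C8 through C9 to C6, with O4 on C6 and B2, still with its two methyl groups, on O4. The right-hand side has two bonds that the left-hand side lacks, C9-C6 and B2-O4; O3-B2 is gone. C8-O3 is single on the left and double on the right, while C9-C8 and O4-C6 are double on the left and single on the right. The changed group stands on C6 on both sides, directly on an atom whose bonds change: on the left beside O4, on the right beside O4 and C9.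

The same structures, those optimised in the gas phase, are used in both media; the reaction energies compared are electronic ones, from the single level B3LYP-D3(BJ)/def2-SVP; lower means more negative or less positive, and a lower member is named only where the two differ by more than 1.0 kcal/mol; one definition serves both members: right-hand side less left-hand side, taken between the separate, relaxed molecules of the two sides.

The ethyl member has a reaction energy of -26.7 kcal/mol in the gas phase, the methyl member one of -28.0 kcal/mol; the two differ by 1.3 kcal/mol, with the methyl member the lower.

The reaction energies in a conductor-like polarizable continuum model of acetonitrile are -25.6 kcal/mol (the ethyl member) and -26.7 kcal/mol (the methyl member), so that the methyl member lies 1.1 kcal/mol lower.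

On paper, the methyl member's reaction forwards and the ethyl member's backwards add up to an exchange, whose energy is the methyl member's reaction energy less the ethyl member's.

The shifts from the gas phase to the conductor-like model of acetonitrile are +1.1 kcal/mol (the ethyl member) and +1.3 kcal/mol (the methyl member); the difference was -1.3 kcal/mol and becomes -1.1 kcal/mol: a change of 0.2 kcal/mol.

For 43 counted pairs from 38 reactions of the class, this change of medium shifts a reaction energy by 0.8 kcal/mol and the difference within a pair by 0.5 kcal/mol, median sizes; in eight pairs out of ten the difference changes by at most 1.0 kcal/mol; a lower member can be named in the gas phase in 29 pairs: in the conductor-like model of acetonitrile the same member is lower in 27, the other in none, and the call is too close in 2; the pairs counted for the class include this pair.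

Given a further pair from this class, take the difference in the conductor-like model of acetonitrile to be its value in the gas phase: within 1.0 kcal/mol of that value eight times out of ten; in 27 of the 29 ranked pairs the lower member stays the same; one reaction energy alone shifts by 0.8 kcal/mol in the median, more than the 0.5 kcal/mol of a difference but short of double; agreement between the two settings is counted; the accuracy of the continuum model is a separate matter.

Carried over unchanged, this pair's difference would be off by 0.2 kcal/mol, within the 1.0 kcal/mol allowed; and the methyl member keeps the lower reaction energy from the gas phase to the conductor-like model of acetonitrile.

How often such an estimate holds was counted on some computed cases of the class; for further cases it may hold less often.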